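The question: for the step `C(C(OCn1c(=O)[nH:6][c:8](=[O:3])c(CCO)c1)CO)O.C[OH:7]>>C(OCn1c([n:6][c:8](c(CCO)c1)[OH:3])=O)(CO)CO.C[OH:7]`, what is the barrier, and how long are O3-H7 and N6-H6 at the transition state?

At first sight of the structures the forecaster thought of methanol as a shuttle for the protons. It expected one saddle point for both transfers, since separated ions or an ion pair would be far too costly in the gas phase. The forecaster reasoned that the main cost would be the lost stabilization of the amide unit and the ring. It expected the product to lie above the reactants, so the saddle point should be late and product-like. The forecaster judged that the relay would cost much less than a direct shift of one proton. It expected the loss of zero-point energy in the stretching modes to trim the electronic barrier. A small entropic penalty from the tightened cycle should add a little back. For the geometry, the forecaster reasoned that oxygen would be the better proton holder at a late saddle point. It expected H7 to be mostly on O3 though shared. It expected H6 to be well stretched away from N6 and moving toward O7.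

In kind, the step is a proton shift from a nitrogen to the oxygen of the carbonyl group beside it, with methanol carrying the proton.

In the reactants H6 sits on N6 and O3 is the carbonyl oxygen on C8, while H7 sits on the methanol oxygen O7. In the products the former H7 sits on O3 and the former H6 sits on O7, and C8 carries the hydroxyl group.

Now for the calculation. OrbMol v2 (a neural network potential) produced both energies and geometries. The potential was built to copy ωB97M-V/def2-TZVPD. Electronic energies were corrected by a small network taught on similar steps at the potential's target DFT level. Values are gas-phase free energy (298 K and 1 atm, low modes treated after Grimme), measured from the complex of both partners.

The energy of the two sides is the opening item, and this step has an energy of reaction of 7.9 kcal/mol between the two end minima, with the products together as one complex. The height of the saddle point is the next question. The calculation returns a 14.4 kcal/mol barrier. The blind forecast of 19.0 kcal/mol for the barrier came out 4.6 kcal/mol too high. The barrier is counted from one conformer and arrangement of the partners, and a lower one is not ruled out.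

The geometry of the saddle point comes next. GFN2-xTB supplied the Wiberg bond orders.

At the nitrogen, the reactant side has an N6-H6 separation of 1.03 Å at the start of the path. The saddle point has N6-H6 measuring 1.44 Å. The forecast of 1.30 Å for N6-H6 ended up 0.14 Å too short. In that same structure the bond carries an N6-H6 bond order of 0.25.

For the methanol oxygen, the reactant side shows an H7-O7 distance of 0.97 Å at the reactant end of the path. At the transition state this oxygen has H7-O7 measuring 1.11 Å in the transition structure and H6-O7 measuring 1.10 Å at the saddle. The bonds to O7 carry an H7-O7 bond order of 0.55 and an H6-O7 bond order of 0.60. The product side has an H6-O7 length of 0.97 Å in the path's last minimum.

Around C8 the saddle point shows a C8-N6 bond order of 1.30 at the saddle point and an O3-C8 bond order of 1.43.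

The bond left to ask about is O3-H7, the new bond to the carbonyl oxygen. On the product side it has O3-H7 measuring 1.00 Å at the path's end. The saddle point gives an O3-H7 bond order of 0.28 at the saddle with O3-H7 at 1.35 Å at the saddle point. The forecast of 1.15 Å for O3-H7 proved 0.20 Å too short. Thermal terms were taken from the potential without the correction.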